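Student: How would somebody who sees only `C=C[C@H](OC#N)c1ccccn1` and `O=C=NC/C=C/c1ccccn1` go about estimating the transition state between them, and how far off does such an estimate land?

Tutor: Let me start with the forecaster's opening thought. The forecaster pictured one closed loop of electrons with no intermediate on the way. To see what that means, read the labelled reaction, `c1ccc([C@H:2]([CH:9]=[CH2:6])[O:5][C:8]#[N:4])nc1>>c1ccc(/[CH:2]=[CH:9]/[CH2:6][N:4]=[C:8]=[O:5])nc1`. The atoms C2, C9, C6, N4, C8 and O5 are the ones that take part. O5-C2 breaks and N4-C6 forms. The pyridine ring hangs on C2 on both sides of the arrow, and in the drawn product the double bond stands next to it.

From there the forecaster reasoned toward the position of the saddle point. It reasoned that the cyanate group should be a good leaving fragment. It thought that trading the cyanate for the isocyanate should release a great deal of energy. A step of that kind, the forecaster argued, should have an early transition state. For the geometry the forecaster expected the carbon-oxygen bond to be stretched only in part, and it expected the nitrogen-carbon contact to be still long.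

Then the height of the climb. The forecaster judged that this migration should be easy among related shifts, since the product would lie so much below the reactant and the cyanate nitrogen would be open to approach. It thought that the pyridine ring on C2 would take up positive character developing there, and that this would bring the barrier down further.

Now to the computed saddle point, beginning with its geometry. The reacting atoms form a ring of six atoms there, and the structure carries a single imaginary frequency of 208i cm-1. Take the breaking bond to begin with. The optimised path starts with an O5-C2 distance of 1.50 Å at the reactant end of the path, and the saddle point has an O5-C2 distance of 1.99 Å at the transition state. On this length, the forecast of 1.98 Å for O5-C2 came out 0.01 Å too short, which counts as a hit.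

The other end of the ring is the contact between nitrogen and the terminal methylene carbon. The calculation finds an N4-C6 distance of 2.67 Å, against an N4-C6 distance of 1.44 Å at the product end of the path. The blind forecast of 2.35 Å for N4-C6 at the transition state came out 0.32 Å too short.

Lengths say where the atoms are; how much bonding has shifted is a separate question, and for it one convention is needed: the charges are IAO charges and the bond orders are of Wiberg's kind, in the IAO basis, at B3LYP-D3(BJ)/def2-SVP. At the saddle point O5-C2 has covered 55% of the way to its product bond order at the transition state, while N4-C6 has covered 11% of the way to its product bond order. Put on one scale, the two forming and breaking bonds have made 33% of their change in bond order on average. As for where that places the saddle point along the path, the blind forecast that the transition state would be early holds: this is an early transition state.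

You may also ask what the imaginary mode looks like. In it, O5-C2 makes up 52% of the stretching of the two forming and breaking bonds in the imaginary mode, and N4-C6 makes up 48% of the stretching of the two forming and breaking bonds in the imaginary mode.

Energies come at the end, and they need their convention too: energies are given in electronic energy at PBE0-D3(BJ)/def2-SVP//B3LYP-D3(BJ)/def2-SVP in the gas phase, unless something else is named, and a barrier is counted from the minimum at the reactant end of the path. For the overall change the computed path has a reaction energy in electronic energy between the minima at the two ends of the path at PBE0-D3(BJ)/def2-SVP//B3LYP-D3(BJ)/def2-SVP in the gas phase that comes to -38.6 kcal/mol. The climb itself comes out as a barrier in electronic energy above the minimum at the reactant end of the path at PBE0-D3(BJ)/def2-SVP//B3LYP-D3(BJ)/def2-SVP in the gas phase that comes to 11.9 kcal/mol. Concerning that height, the blind forecast of 19.0 kcal/mol for the barrier in electronic energy above the minimum at the reactant end of the path at PBE0-D3(BJ)/def2-SVP//B3LYP-D3(BJ)/def2-SVP in the gas phase came out 7.1 kcal/mol too high. For steps of this kind the more reliable ωB97M-V/def2-TZVP puts the reaction energy about 8 kcal/mol higher than PBE0-D3(BJ)/def2-SVP does, which would make it about -31 kcal/mol for this step.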